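Here is the step for today, so put it on your board: `C[C@:8]1([CH:6]=O)[CH:1]=[CH:5][CH:4]=[C:2]1C1CC1>>C[C:8]1=[C:2](C2CC2)[CH:4]=[CH:5][C@@H:1]1[CH:6]=O`. The forecaster thought at once that the formyl group would hop from C8 to the ring carbon C1, and that the ring's double bonds would walk one position. As drawn, from left to right, this step is a [1,5]-sigmatropic shift of an acyl group around a cyclopentadiene ring.

Now read the drawing with me. You have a five-membered carbon ring. C8 is its saturated carbon, and it carries a methyl group and the formyl group, whose carbon is C6. C8 has two ring neighbours, C1 and C2, and C2 carries the cyclopropyl group. Which bonds have to change? C6-C8 breaks and C6-C1 forms. Around the ring, C1-C5 drops to a single bond, C5-C4 rises to a double bond, C4-C2 drops to a single bond and C8-C2 rises to a double bond.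

How high should the barrier be? The forecaster reasoned that the ring's double bonds and the migrating bond would form one cyclic array of electrons. It argued that the carbonyl group could lend a vacant orbital to the bridging carbon. It concluded that an acyl group should migrate more easily than an alkyl group, and it expected a barrier below that of a methyl shift.

And what should the transition state look like? The forecaster pictured C6 bridging C8 and C1 nearly symmetrically. It expected both bonds to be long at the transition state, and it expected C6-C1 to be the longer of the two. It concluded that the transition state would be central.

Now you can open the calculation. Energies are given in electronic energy at ωB97M-V/def2-TZVP//B3LYP-D3(BJ)/def2-SVP in the gas phase, unless something else is named, and a barrier is counted from the reactant at its lowest located minimum. Which number do you want to see straight away? The height of the climb, of course. The calculation gives a barrier in electronic energy above the reactant at its lowest located minimum at ωB97M-V/def2-TZVP//B3LYP-D3(BJ)/def2-SVP in the gas phase that comes to 15.5 kcal/mol. The blind forecast of 22.0 kcal/mol for the barrier in electronic energy above the reactant at its lowest located minimum at ωB97M-V/def2-TZVP//B3LYP-D3(BJ)/def2-SVP in the gas phase was 6.5 kcal/mol too high. Across the whole step you then meet a reaction energy in electronic energy between the separate, relaxed molecules of the two sides at ωB97M-V/def2-TZVP//B3LYP-D3(BJ)/def2-SVP in the gas phase that comes to -0.4 kcal/mol.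

What about the geometry? Take the bond that the formyl carbon leaves and walk along the path. You begin from a C6-C8 distance of 1.54 Å at the reactant end of the path. Next comes a C6-C8 distance of 1.83 Å at the transition state. The forecast of 2.10 Å for C6-C8 was 0.27 Å too long.

Now turn to the new bond, at the same point of the path. The optimised structure has a C6-C1 distance of 1.83 Å. The forecast of 2.18 Å for C6-C1 was 0.35 Å too long. From there the path carries you on to a C6-C1 distance of 1.53 Å at the product end of the path. Put the two distances side by side on your board. C6-C1 at the transition state, 1.83 Å, and C6-C8, 1.83 Å, are about the same.

Lengths are only one way of looking at a bond, so let us bring in a second. Bond orders are Wiberg bond orders in the IAO basis and charges are IAO charges, at B3LYP-D3(BJ)/def2-SVP. What does the migrating carbon hold on to? The computed structure shows a C6-C1 bond order of 0.48 at the transition state and a C6-C8 bond order of 0.47. And the ring? Its two bonds on the way to double bonds stand with a C8-C2 bond order of 1.24 and a C5-C4 bond order of 1.45. The other two appear with a C1-C5 bond order of 1.31 and a C4-C2 bond order of 1.39.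

Does the charge on the migrating carbon tell you anything? Compare 0.27 e on C6 at the reactant end of the path with 0.26 e on C6 at the transition state.

How does the path run from end to end? Along the path the bonds change in one stage, and along the path C6-C8 and C6-C1 change together. Its midpoint carries a synchronicity of 0.99 at the transition state.

One last question for you: how far have the bonds come at the top of the climb? C6-C8 stands at 50% of its change in bond order at the transition state, and C6-C1 stands at 49% of its change in bond order. The two forming and breaking bonds have made 49% of their change in bond order on average. The blind forecast that the transition state would be central holds: the transition state is central.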